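`[H]/[C-:4]=[NH+:10]/C1(C)NC1[CH3:12]` is the starting molecule of the first reaction, and `[H]/[N:11]=[N:7]\[C:9](O)=[C:1](N)N` is the starting molecule of the second reaction. Read them the way you read any starting material on a scheme: find the rings, name the groups, then see which atoms carry a charge. The first molecule has one ring, a three-membered ring of two carbons and one nitrogen, and the ring nitrogen carries a hydrogen. One ring carbon carries a methyl group and no hydrogen, and it also holds the side chain. The other ring carbon carries one hydrogen and a second methyl group. The carbon of that second methyl group is C12, and H12 is one of its three hydrogens. The side chain is short. N10 sits on the ring carbon, bears one hydrogen and a formal plus charge, and is double-bonded to C4. C4 is the end of the chain and bears one hydrogen and a formal minus charge. Plus and minus cancel, so the molecule is neutral overall.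

The second molecule has no ring at all. Its backbone is an open chain of four atoms, N11, N7, C9 and C1, with a double bond between N11 and N7, a single bond between N7 and C9 and a double bond between C9 and C1. N11 carries one hydrogen and N7 carries none. C9 carries a hydroxyl group and C1 carries two amino groups. No atom in it has a formal charge. Each of the two molecules holds seven heavy atoms: five carbons and two nitrogens in the first, two carbons, four nitrogens and one oxygen in the second. Counted off the drawings, the first molecule has ten bonds to hydrogen and the second has six.

The first reaction runs `[H]/[C-:4]=[NH+:10]/C1(C)NC1[CH3:12]>>CC12NC1[CH2:12][CH2:4][NH:10]2`. Watch H12. It leaves C12 and ends up on C4, so C12-H12 breaks and C4-H12 forms. C4 also bonds to C12, so C4-C12 forms in the same step. That makes two bonds formed and one broken. C4-N10 drops to a single bond, and the plus and minus charges are gone. The old methyl group is now a ring methylene at C12, and C4 now carries two hydrogens, the one it started with and the former H12. N10 keeps its hydrogen. The link between C4 and C12 closes a ring of five atoms: N10, C4, C12 and the two carbons of the old ring. The product, `CC12NC1[CH2:12][CH2:4][NH:10]2`, has two rings, the old three-membered ring and the new five-membered ring, and they share the bond between those two carbons. The other methyl group and the hydrogen on the ring nitrogen stay as they were. At the saddle point C4, C12 and H12 make a ring of three atoms, and C4-N10 lies outside it.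

The second reaction runs `[H]/[N:11]=[N:7]\[C:9](O)=[C:1](N)N>>N[C:1]1(N)[NH:11][N:7]=[C:9]1O`. One bond forms, C1-N11, and it joins the two ends of the chain. No bond breaks outright. C9-C1 drops to a single bond, C9-N7 rises to a double bond and N7-N11 drops to a single bond. Every hydrogen stays on its atom: N11 keeps its hydrogen, the hydroxyl group stays on C9 and both amino groups stay on C1. The product, `N[C:1]1(N)[NH:11][N:7]=[C:9]1O`, has a ring of four atoms, C1, N11, N7 and C9. C1 now has four single bonds, to N11, to C9 and to the two amino nitrogens. The one double bond left in the molecule joins C9 and N7. At the saddle point the reacting atoms make a ring of four atoms.

Put the two drawings next to each other. Each reaction starts from one molecule and ends as one, and each product holds exactly the atoms of its starting molecule. Each closes a ring through one new bond between heavy atoms, carbon to carbon in the first reaction and carbon to nitrogen in the second. The differences are plain as well. The first reaction moves a hydrogen from one carbon to another, and in the second every hydrogen stays put. The first molecule starts with a ring and ends with two, the second starts with none and ends with one. The first carries formal charges and methyl groups, the second hydroxyl and amino groups and no charges.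

Taking the two as a pair, in the first reaction a hydrogen is among the atoms whose bonds form or break, in the second reaction none is; both start from one molecule and end as one; the two are paired because their electronic barriers lie within 5.0 kcal/mol, their heavy atoms within three, they share no molecule and are not of one class.

All barriers here stand at ωB97M-V/def2-TZVP on geometries from B3LYP-D3(BJ)/def2-SVP in the gas phase; each barrier is counted from the minimum at the reactant end of the path. Temperature 298.15 K; zero-point and thermal terms from a frequency calculation at B3LYP-D3(BJ)/def2-SVP. For the first reaction, in kcal/mol: 33.0 in electronic energy, 30.6 with zero-point energy, 30.0 as an enthalpy, 31.6 as a free energy (harmonic, 1 atm), 31.4 as a free energy (low modes after Grimme, 1 M). For the second reaction, in kcal/mol: 33.2 in electronic energy, 32.7 with zero-point energy, 32.4 as an enthalpy, 33.2 as a free energy (harmonic, 1 atm), 33.1 as a free energy (low modes after Grimme, 1 M). Moving the standard state from 1 atm to 1 M leaves both free-energy barriers as they are: in each reaction one species goes in and one saddle point comes out. The low modes' treatment after Grimme moves the first reaction's barrier by about -0.1 and the second's by about -0.1 kcal/mol in the last step, apart from the standard state.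

The two barriers, within 1.0 kcal/mol of each other in electronic energy, lie 1.7 kcal/mol apart in free energy (low modes after Grimme, 1 M), the second reaction's the higher. Zero-point energy gives -1.9, the step to enthalpy -0.3, the step to free energy +0.8 and the last step -0.1 kcal/mol to the first reaction's barrier less the second's: in sum -1.5 kcal/mol, from -0.2 kcal/mol in electronic energy to -1.7 kcal/mol in free energy (low modes after Grimme, 1 M); a plus raises the first reaction's barrier against the second's. No other step moves the gap as far as zero-point energy does; in 74 of every 100 pairs of this kind (a hydrogen at the changing bonds in one reaction alone; both from one molecule to one) drawn as this one is, computed alike, in which one step leads at all, the same step leads; zero-point energy and the step to free energy pull against each other. Adding zero-point energy moves the first reaction's barrier by -2.4 and the second reaction's by -0.5 kcal/mol: the first reaction's step is the lower by 1.9 kcal/mol. C12-H12 sits in the methyl group on the ring carbon next to the one that holds N10. Going through both reactions bond by bond, above 2,500 cm-1 the first reaction has ten modes in the reactant and nine at the saddle point, the second six and six; in both the first count equals the number of bonds to hydrogen atoms; in the first reaction one bond to hydrogen breaks, C12-H12, and one such mode is missing at the saddle point; in the second reaction none breaks and none is missing. The hydrogens of the first reaction sit on carbon and nitrogen, those of the second on nitrogen and oxygen. Over the bonds to hydrogen and everything else, of the two zero-point steps the modes above 2,500 cm-1 give -4.0 in the first reaction and +0.3 kcal/mol in the second, 4.3 kcal/mol apart, the lower in the first reaction; all other modes together give +1.6 in the first and -0.8 kcal/mol in the second. For our pair, where one reaction carries a hydrogen from carbon to carbon and the other leaves every hydrogen on its own atom, the zero-point step is the lower where a hydrogen is among the atoms whose bonds form or break, as in 79 of 100 pairs of this kind; here every pair of the kind is counted, whichever step leads, and only the two zero-point steps are compared. Stretches of bonds to hydrogen make up the modes above 2,500 cm-1; the first reaction's saddle point has one such stretch fewer than the reactant, that of the bond to hydrogen that breaks, and that stretch's zero-point energy comes off the barrier; all other modes together take back 2.4 kcal/mol of the 4.3 kcal/mol that the modes above 2,500 cm-1 put between the two zero-point steps.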